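How do I think through this step, `CCOC(=O)[C:5]#[N+:8][S-:3].C1CC[C:9](=[O:7])C1>>CCOC(=O)[C:5]1=[N:8][S:3][O:7][C:9]12CCCC2`?

Start with the bonds that change. Two bonds form, C5-C9 and S3-O7. C9-O7 drops to a single bond, and C5-N8, drawn triple on the left, is drawn double on the right. As drawn, from left to right, this step is a 1,3-dipolar cycloaddition of a nitrile sulfide to a carbonyl group. This way round is one of two ways in which these two partners could add; calculation alone does not settle which way such partners take in an experiment.

Now look at what sits around those atoms. Partner A is `CCOC(=O)[C:5]#[N+:8][S-:3]`, which bears S3, C5 and N8, and partner B is `[O:7]=[C:9]1CCCC1`, which bears O7 and C9. The ester group sits on C5, and C9 carries the two methylene groups of its ring. S3, N8 and C5 form a chain of three atoms, and the two ends of that chain bind the two atoms of the carbonyl group, so a ring closes. The new ring in the product has five members and shares one carbon with the old ring.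

That leaves several open questions. Does the path pass through an intermediate? How far has each new bond come at the saddle point? Which partner gives electrons? How high is the climb, and where does the step end?

Take the path itself. The path runs in one stage. The optimised transition state, with a single imaginary frequency of 477i cm-1, has C5-C9 at 1.98 Å and S3-O7 at 2.39 Å at the transition state. For comparison, the other end of the step has C5-C9 at 1.53 Å at the product end of the path and S3-O7 at 1.71 Å.

Lengths alone give no direct measure of progress, so turn to bond orders. By bond order is meant the Wiberg bond order in the IAO basis, by charge the IAO charge, at B3LYP-D3(BJ)/def2-SVP. The calculation has C5-C9 with a bond order of 0.44 at the transition state and S3-O7 with a bond order of 0.29. The two multiple bonds of the partners appear as C5-N8 with a bond order of 2.00 and C9-O7 with a bond order of 1.50. How far along the way is that? C5-C9 has covered 46% of the way to its product bond order, and S3-O7 has covered 34% of the way to its product bond order. On average the two forming bonds stand at 40% of their change in bond order, and the saddle point is early.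

Which partner gives electrons? Among the frontier orbitals, the gap from the HOMO of partner B to the LUMO of partner A at B3LYP-D3(BJ)/def2-SVP, 4.2 eV, is smaller than the gap from the HOMO of partner A to the LUMO of partner B at B3LYP-D3(BJ)/def2-SVP, 5.9 eV. In the charges, partner A has given up 0.18 e of charge at the transition state, and partner B has taken up 0.18 e of charge at the transition state. Now look at the two atoms that meet in S3-O7. For S3 the pair is 0.02 e on S3 at the reactant end of the path and 0.29 e on S3 at the transition state. For O7 the pair is -0.39 e on O7 at the reactant end of the path and -0.45 e on O7 at the transition state.

Only the energies remain. The level is ωB97M-V/def2-TZVP//B3LYP-D3(BJ)/def2-SVP in the gas phase, the energies are given in electronic energy and a barrier is counted from the separated molecules, unless something else is named. How high is the climb? The calculation gives a barrier that comes to 20.7 kcal/mol in electronic energy above the separated molecules at ωB97M-V/def2-TZVP//B3LYP-D3(BJ)/def2-SVP in the gas phase. And where does the step end? It ends with a reaction energy that comes to -29.9 kcal/mol in electronic energy between the separate, relaxed molecules of the two sides at ωB97M-V/def2-TZVP//B3LYP-D3(BJ)/def2-SVP in the gas phase.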